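Notes on one change. In `c1ccc(-[c:11]2[c:12]([O:3][CH2:9][CH:2]=[CH2:7])cc[cH:6][cH:4]2)nc1`, the ring carbon C12 carries O3 and the allyl chain, and its neighbour C11 carries the 2-pyridyl group. In `COC[c:11]1[c:12]([O:3][CH2:9][CH:2]=[CH2:7])[cH:6]c[cH:4][cH:5]1`, C11 carries the methoxymethyl group. The two reactions as drawn are `c1ccc(-[c:11]2[c:12]([O:3][CH2:9][CH:2]=[CH2:7])cc[cH:6][cH:4]2)nc1>>C1=C[CH:6]=[CH:4][C@:11](c2ccccn2)([CH2:7][CH:2]=[CH2:9])[C:12]1=[O:3]` and `COC[c:11]1[c:12]([O:3][CH2:9][CH:2]=[CH2:7])[cH:6]c[cH:4][cH:5]1>>COC[C@:11]1([CH2:7][CH:2]=[CH2:9])[C:12](=[O:3])[CH:6]=C[CH:4]=[CH:5]1`. In each, C11-C7 forms and O3-C9 breaks in the same step. C12-O3 rises to a double bond, C9-C2 rises to a double bond and C2-C7 drops to a single bond. C11 ends up with four carbon neighbours. The group that varies sits directly on an atom that gains a bond.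

The forecaster reasoned that the 2-pyridyl group would lose its conjugation with the arene as C11 goes tetrahedral. It reasoned that the pyridine ring would also drain density from C11 and stand in the way of the approaching C7. The forecaster judged that the saturated methoxymethyl arm would have no conjugation to sacrifice and could swing its ether oxygen away from the forming bond. The forecaster expected the methoxymethyl member to have the lower barrier and put a size on the gap.

For the energies, the setting, unless another is named: electronic energy, ωB97M-V/def2-TZVP//B3LYP-D3(BJ)/def2-SVP, the gas phase, with a barrier measured from the reactant at its lowest located minimum. As to the direction, the blind forecast that the methoxymethyl member would have the lower barrier does not hold: the barrier in electronic energy above the reactant at its lowest located minimum at ωB97M-V/def2-TZVP//B3LYP-D3(BJ)/def2-SVP in the gas phase for the 2-pyridyl member, 42.3 kcal/mol, is lower than that for the methoxymethyl member, 45.1 kcal/mol. The blind forecast of 2.0 kcal/mol for the gap by which the methoxymethyl member would lie below the other, both barriers taken in electronic energy above the reactant at its lowest located minimum at ωB97M-V/def2-TZVP//B3LYP-D3(BJ)/def2-SVP in the gas phase, came out 4.8 kcal/mol too large. In the calculation, the barrier in electronic energy above the reactant at its lowest located minimum at ωB97M-V/def2-TZVP//B3LYP-D3(BJ)/def2-SVP in the gas phase of the 2-pyridyl member lies 2.8 kcal/mol below that of the methoxymethyl member. For comparison, the barrier in electronic energy above the reactant at its lowest located minimum at B3LYP-D3(BJ)/def2-SVP in the gas phase for the methoxymethyl member, 38.0 kcal/mol, is higher than that for the 2-pyridyl member, 34.8 kcal/mol.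

Now the two transition states. In each member, six of the labelled atoms form a ring that lies roughly as in the boat form of cyclohexane, and a bond that changes lies outside that ring. By bond order is meant the Wiberg bond order in the IAO basis, by charge the IAO charge, at B3LYP-D3(BJ)/def2-SVP.

Start with C11-C7, the bond forming on the carbon that carries the varied group. The two members are about the same in the C11-C7 distance, the charge on C11, the charge on O3, the charge on C9 and the charge on C7, all at the transition state.

Then O3-C9, the bond that breaks between the oxygen and the allyl chain. O3-C9 is further along than C11-C7 at the transition state of the 2-pyridyl member, and at the transition state of the methoxymethyl member, O3-C9 is further along than C11-C7. O3-C9 at the transition state of the methoxymethyl member, 2.23 Å, is shorter than that bond at the transition state of the 2-pyridyl member, 2.37 Å.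

Across the whole path, the transition state is central in both members. At the product end, the reaction energy in electronic energy between the reactant and the product, each at its lowest located minimum at ωB97M-V/def2-TZVP//B3LYP-D3(BJ)/def2-SVP in the gas phase for the 2-pyridyl member, 11.6 kcal/mol, is higher than that for the methoxymethyl member, 9.0 kcal/mol.

Which way does the O3-C9 distance at the transition state go with the barrier in this pair?

In this pair the lower barrier in electronic energy above the reactant at its lowest located minimum at ωB97M-V/def2-TZVP//B3LYP-D3(BJ)/def2-SVP in the gas phase goes with the longer O3-C9 distance at the transition state.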